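Bonds to make and break in `C[C:3](C)=[CH2:4].[H]/N=N/[CH2:6][CH3:5]>>[H]/N=N/[CH:6]=[CH2:5].C[CH:3](C)[CH3:4]`: C3-H6 and C4-H5 form, H6-C6 and H5-C5 break. Its class: steps of two public data sets, computed anew, in which bonds between the same elements form, break and change their order in the same pattern. One molecule is the alkene isobutene, `[CH2:4]=[C:3](C)C`. C3 is its substituted end and carries two methyl groups; C4 is the methylene end, with two hydrogens of its own. The other molecule is ethyldiazene, `[H]/N=N/[CH2:6][CH3:5]`: two nitrogens joined by a double bond, drawn trans, one of them bearing a hydrogen and the other an ethyl group. C6 is the ethyl carbon bonded to nitrogen, and it bears H6 and one further hydrogen. C5 is the methyl carbon of the ethyl group, and it bears H5 and two further hydrogens. So the two hydrogens that are handed over sit on neighbouring carbons of the ethyl group, one on each. H6 passes from C6 to C3, and H5 passes from C5 to C4. C3-C4 drops to a single bond, and C6-C5 rises to a double bond. At the saddle point the reacting atoms C3, C4, H5, C5, C6 and H6 form a ring of six atoms. No carbon-carbon bond forms between the two molecules, and the nitrogen-nitrogen double bond stays as drawn. New in the products are the vinyl group on the diazene, `[H]/N=N/[CH:6]=[CH2:5]`, and the saturated skeleton of isobutane, `C[CH:3](C)[CH3:4]`, where C3 now bears the former H6 and C4 is a methyl carbon bearing the former H5. Geometries from B3LYP-D3(BJ)/def2-SVP; on them electronic energies in the gas phase, barriers from the separated molecules. From M06-2X/def2-TZVP to ωB97M-V/def2-TZVP this step's barrier goes from 50.1 kcal/mol to 51.1 kcal/mol: by +1.0 kcal/mol. Over 71 steps of the class, computed alike, that change has a median of +0.4 kcal/mol; its middle eight tenths run from -0.2 kcal/mol to +1.1 kcal/mol: this step lies inside that span. A small median move, +0.4 kcal/mol: what counts on a next step of this class computed alike is the allowance, 0.7 kcal/mol around the barrier at M06-2X/def2-TZVP with the median added: it held in eight of ten or more of these steps. This step's own sum, 50.5 kcal/mol, misses its barrier at ωB97M-V/def2-TZVP by 0.6 kcal/mol: within the allowance; taken as it is, the barrier at M06-2X/def2-TZVP misses that at ωB97M-V/def2-TZVP by 1.0 kcal/mol; this step is itself among the 71 steps counted.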